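The forecaster saw the structures, the bonds that change, the level and the medium, and it saw no number of the calculation. The reaction as drawn is `CS(=O)(=O)[N:5]=[N+:7]=[N-:1].C[C:2]#[C:4]Br>>CS(=O)(=O)[n:5]1[n:7][n:1][c:2](C)[c:4]1Br`. The step drawn here, read from left to right, is a 1,3-dipolar cycloaddition of an azide to an alkyne. Partner A is `CS(=O)(=O)[N:5]=[N+:7]=[N-:1]`, which bears N1, N5 and N7, and partner B is `C[C:2]#[C:4]Br`, which bears C2 and C4. In partner A the three nitrogen atoms stand in a chain, N5, N7 and then N1, and N5 carries the sulfonyl group. In partner B a triple bond joins C2 and C4; C2 carries the methyl group and C4 the bromine. The new bonds are N5-C4 and N1-C2. The drawn product holds a five-membered ring of three nitrogen and two carbon atoms.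

From these structures the forecaster reasoned that the sulfonyl group would lower the orbitals of partner A. It expected partner A to act as the acceptor and partner B as the donor. The forecaster judged that the largest orbital coefficient of partner A would sit on N1. It also judged that C2, next to the methyl group, would best carry positive character. The forecaster therefore expected N1-C2 to be the shorter of the two new bonds at the transition state, with N5-C4 the longer one.

For the height of the barrier, the forecaster judged that partner B would be only weakly activated. It expected the sulfonyl group to bring a small reduction. It also expected a penalty from the bromine next to the nitrogen that bears the sulfonyl group. For the look of the saddle point, the forecaster reasoned that partner A would have to bend and partner B would deform only slightly. It assumed that substantial bond formation would not yet be required. The forecaster concluded that the transition state would be early.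

The energies of the step come next. Energies are given in electronic energy with zero-point energy at ωB97M-V/def2-TZVP//B3LYP-D3(BJ)/def2-SVP in the gas phase and a barrier is counted from the complex of the two partners, unless something else is named. For the two ends of the path the calculation gives a -54.1 kcal/mol reaction energy between the minima at the two ends of the path, in electronic energy with zero-point energy at ωB97M-V/def2-TZVP//B3LYP-D3(BJ)/def2-SVP in the gas phase. The saddle point between them stands at a barrier of 30.2 kcal/mol above the complex of the two partners, in electronic energy with zero-point energy at ωB97M-V/def2-TZVP//B3LYP-D3(BJ)/def2-SVP in the gas phase. The blind forecast of 22.0 kcal/mol for the barrier in electronic energy with zero-point energy above the complex of the two partners at ωB97M-V/def2-TZVP//B3LYP-D3(BJ)/def2-SVP in the gas phase came out 8.2 kcal/mol too low.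

The distances at the saddle point are the next question. The optimised structure has N5-C4 at 2.22 Å at the transition state. The forecast of 2.35 Å for N5-C4 came out 0.13 Å too long, which counts as a hit. The other new contact comes in with N1-C2 at 2.16 Å. The forecast of 2.20 Å for N1-C2 came out 0.04 Å too long, which counts as a hit. The closed ring has N5-C4 at 1.37 Å at the product end of the path and N1-C2 at 1.37 Å.

Distances alone leave open how far each bond has come, and bond orders address that. The charges are IAO charges and the bond orders are of Wiberg's kind, in the IAO basis, at B3LYP-D3(BJ)/def2-SVP. The two new contacts carry a bond order of 0.25 for N5-C4 at the transition state and a bond order of 0.30 for N1-C2. Within the partners the computed values are a bond order of 2.15 for N7-N1 and a bond order of 2.44 for C4-C2. Measured against the whole path, N5-C4 has made 21% of its change in bond order, and N1-C2 has made 23% of its change in bond order. The two forming bonds have made 22% of their change in bond order on average, with a synchronicity of 0.96 at the transition state. N1-C2 and N5-C4 are about equally far along at the transition state. Along the path the bonds change in one stage. The blind forecast that the transition state would be early holds: this is an early transition state.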